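`COC(=O)[N-:2][N+:5](C)=[CH2:9].Br[C:1]#[CH:4]>>COC(=O)[N:2]1[N:5](C)[CH2:9][C:1](Br)=[CH:4]1`

`CCC(=O)[N-:2][N+:5](C)=[CH2:9].Br[C:1]#[CH:4]>>CCC(=O)[N:2]1[N:5](C)[CH2:9][C:1](Br)=[CH:4]1`

Taken from left to right as drawn, each of the two reactions is a 1,3-dipolar cycloaddition of an azomethine imine to an alkyne.

The single change between the two structures is one group on the carbonyl carbon: the methoxy member has a methoxy group there, the ethyl member an ethyl group. That carbonyl carbon is bonded to N2 on both sides of each reaction, and the changed group stands on it, one atom removed from N2 and outside the atoms whose bonds change. On the left-hand side of each member stand two molecules. One is the azomethine imine, in which the acylated N2, with its negative formal charge, is bonded to N5, which has the positive formal charge, a methyl group and a double bond to the methylene carbon C9. The other is the alkyne, with its triple bond C1-C4, bromine on C1 and hydrogen on C4. The right-hand side holds one molecule with a five-membered ring. In both members the new bonds are C9-C1 and N2-C4, which close that ring. No bond is lost: C9-N5 drops to a single bond, C1-C4 drops to a double bond, and the formal charges on N2 and N5 are gone.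

Two reaction energies within 1.0 kcal/mol of each other are too close to call; otherwise the more negative one is named as the lower; neither kind of energy has structures of its own: structures and harmonic frequencies are those of B3LYP-D3(BJ)/def2-SVP; neither the level nor the medium changes: each number is a reaction energy at B3LYP-D3(BJ)/def2-SVP in the gas phase; either member's reaction energy is a difference between the separate, relaxed molecules of the two sides: right-hand side less left-hand side; zero-point correction means adding, for each molecule, the energy that its harmonic vibrations keep at absolute zero.

The methoxy member's reaction energy in electronic energy amounts to -73.4 kcal/mol, the ethyl member's to -69.4 kcal/mol, so that the methoxy member lies 4.0 kcal/mol lower.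

For the reaction energy in the zero-point-corrected energy the calculation returns -69.3 kcal/mol for the methoxy member and -65.0 kcal/mol for the ethyl member, so that the methoxy member lies 4.3 kcal/mol lower.

The difference, the ethyl member's reaction energy less the methoxy member's, is what a formal exchange would cost or give: the ethyl member's reaction forwards together with the methoxy member's backwards.

The shifts from electronic energy to the zero-point-corrected energy are +4.1 kcal/mol (the methoxy member) and +4.4 kcal/mol (the ethyl member); the difference reads +4.0 kcal/mol in electronic energy and +4.3 kcal/mol in the zero-point-corrected energy and so changes by 0.3 kcal/mol.

From 257 reactions of this class 263 pairs were formed and counted: by size, reaction energies shift by 4.4 kcal/mol in the median and differences change by 0.1 kcal/mol; eight in ten differences change by no more than 0.3 kcal/mol; a lower member can be named in electronic energy in 197 pairs: in the zero-point-corrected energy the same member is lower in 194, the other in none, and the call is too close in 3; the pairs counted for the class include this pair.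

If a pair is a new one of this class, the difference in electronic energy is kept as the estimate in the zero-point-corrected energy, with 0.3 kcal/mol either way covering eight cases out of ten; the ranking is kept in 194 of 197 ranked pairs; single reaction energies are shifted at least twice as much, 4.4 kcal/mol against 0.1 kcal/mol in the median; what is measured is the change of the kind of energy, not the error of the harmonic treatment.

In this pair the difference changes by 0.3 kcal/mol, within the rule's 0.3 kcal/mol; the ranking is the same both times: the methoxy member lies lower in electronic energy and in the zero-point-corrected energy.

How often such an estimate holds was counted on some computed cases of the class; for further cases it may hold less often.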